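`[CH:3]#[N+:6][O-:8].C[C:2](c1ccc(OC(F)(F)F)cc1)=[S:1]`

The ring of atoms in which the bonds change has five members at the saddle point: C3, N6 and O8 from one molecule, C2 and S1 from the other. The reaction as drawn is `[CH:3]#[N+:6][O-:8].C[C:2](c1ccc(OC(F)(F)F)cc1)=[S:1]>>C[C@@:2]1(c2ccc(OC(F)(F)F)cc2)[O:8][N:6]=[CH:3][S:1]1`. As drawn, from left to right, this step is a 1,3-dipolar cycloaddition of a nitrile oxide to a thiocarbonyl group.

The nitrile oxide `[CH:3]#[N+:6][O-:8]` is a chain of three heavy atoms. C3 carries one hydrogen and no other substituent, and a triple bond joins it to N6, which bears a formal positive charge. A single bond joins N6 to O8, which bears a formal negative charge. The thiocarbonyl compound `C[C:2](=[S:1])c1ccc(OC(F)(F)F)cc1` has its double bond between C2 and S1. C2 bears a methyl group and an aromatic ring, and S1 bears no substituent. The aromatic ring stands directly on C2 and carries a trifluoromethoxy group in the para position. That group is bonded to none of the reacting atoms, and the path from it to C2 runs through the ring.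

Two bonds form in this step, and each joins an end of one molecule to an end of the other. C3-S1 forms between the carbon of the nitrile oxide and the sulfur of the thiocarbonyl group. O8-C2 forms between the oxygen of the nitrile oxide and the thiocarbonyl carbon. The step as drawn has this one pairing of ends, oxygen on C2 and sulfur on C3. C3-N6 drops to a double bond, and S1-C2 drops to a single bond. N6-O8 is drawn as a single bond on both sides of the arrow.

The product `C[C@@:2]1(c2ccc(OC(F)(F)F)cc2)[O:8][N:6]=[CH:3][S:1]1` carries no formal charges. Its ring runs from C2 through O8, N6, C3 and S1 back to C2. C3 keeps its hydrogen, and C2 keeps the methyl group and the aromatic ring, which gives C2 four different substituents and a configuration defined in the drawing.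

The drawing fixes which atoms are linked and where the formal charges stand, and it carries no distance and no energy. How far the two new bonds have come at the saddle point is a question for the path followed from that point down to both ends.

A bond's progress is the share made of its change in Wiberg bond order from end to end of the path; the energies, electronic, in the gas phase, at B3LYP-D3(BJ)/def2-SVP, count from the complex of the two partners. 9.0 kcal/mol up to the saddle point, -29.7 kcal/mol from end to end of the path. The saddle point in numbers: C3-S1 2.38 Å (bond order 0.32) and O8-C2 2.47 Å (bond order 0.17). The 64 steps of its class, computed alike, have a median of 23% for how far the two forming bonds have come at the saddle point, and eight of ten lie between 18% and 24%; here it is 24% on the mean: this step lies at the upper edge of that span, within a point of its end. Cut in two at their median reaction energy, -35.4 kcal/mol, these steps part so: the more downhill half has its saddle points at a median of 20%, the other half at 24%: in this class the bonds have come less far at the saddle points of the more downhill steps; this step is of the less downhill half. Three classes computed alike, in the order of their median reaction energies, each with that median and with the median of how far the bonds have come at its saddle points: this step's own class, 64 steps: -35.4 kcal/mol, 23%; 62 steps of the kind a 1,3-dipolar cycloaddition of a nitrone to an imine: -12.4 kcal/mol, 44%; 93 steps of the kind an uncatalysed transfer of two hydrogens from an alcohol to a carbonyl group: +5.8 kcal/mol, 51%. On a next step of this step's class allow for 5 points to either side of the class's median: eight of ten or more of its steps lie within that; less far the more downhill that next step is. This step's reaction energy is better taken from ωB97M-V/def2-TZVP, which on the same geometries gives -39.8 kcal/mol. At ωB97M-V/def2-TZVP the median reaction energy for this step's class would be about -45 kcal/mol in place of -35.4 kcal/mol.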